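Phenoxy member: `O=[C:4]1[CH:2]=[C:8](Cl)[C@@H:3]1Oc1ccccc1>>O=[C:4]=[CH:2]/[C:8](Cl)=[CH:3]/Oc1ccccc1`. Ethoxy member: `CCO[C@H:3]1[C:4](=O)[CH:2]=[C:8]1Cl>>CCO/[CH:3]=[C:8](\Cl)[CH:2]=[C:4]=O`. The two reactions shown share their class: either one, taken from left to right as drawn, is an electrocyclic ring opening of a cyclobutenone to a vinylketene.

One group is swapped between the two: the phenoxy member has a phenoxy group where the ethoxy member has an ethoxy group. Each left-hand side is a four-membered ring holding a ketone carbonyl and one carbon-carbon double bond, with a chlorine on a ring carbon. Round that ring: C4 is the carbonyl carbon, C2 carries a hydrogen and is double-bonded to C8, C8 bears the chlorine, and C3 carries a hydrogen and the swapped group and closes back to C4. For both reactions, C4-C3 breaks, so the ring is gone. C4-C2 rises to a double bond, C8-C3 rises to a double bond, and C2-C8 drops to a single bond. Each right-hand side is therefore an open chain, with C4 double-bonded to both its oxygen and C2. The swapped group is attached through its oxygen to C3 on each side, directly on an atom whose bonds change: an end of the broken C4-C3 bond on the left, an end of the C8-C3 double bond on the right.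

The reaction energies compared come from the single level B3LYP-D3(BJ)/def2-SVP, for the gas phase; the four numbers rest on the structures optimised at B3LYP-D3(BJ)/def2-SVP, on which the harmonic frequencies are computed at the same level; a difference of 1.0 kcal/mol or less is too close to call; above that, the lower reaction energy is the more negative or less positive one; right-hand side less left-hand side, taken between the reactant and the product, each at its lowest located minimum: that is either member's reaction energy; the conditions behind a free energy are an ideal gas at 1 atm for each molecule, and 298.15 K. The phenoxy member's reaction energy in electronic energy amounts to -3.6 kcal/mol, the ethoxy member's to -4.0 kcal/mol: too close to call, the difference being 0.4 kcal/mol. For the reaction energy in free energy the calculation returns -6.2 kcal/mol for the phenoxy member and -7.7 kcal/mol for the ethoxy member, so that the ethoxy member lies 1.5 kcal/mol lower. Run the ethoxy member's reaction forwards and the phenoxy member's backwards, on paper: the energy of that exchange is the ethoxy member's reaction energy less the phenoxy member's. Between electronic energy and free energy the shifts in reaction energy are -2.6 kcal/mol for the phenoxy member, -3.7 kcal/mol for the ethoxy member; the difference was -0.4 kcal/mol and becomes -1.5 kcal/mol: a change of 1.1 kcal/mol. For this class the count runs over 275 pairs, which draw on 256 reactions: by size, reaction energies shift by 2.0 kcal/mol in the median and differences change by 0.5 kcal/mol; eight in ten differences change by no more than 1.0 kcal/mol; 198 pairs can be ranked in electronic energy, and in free energy the ranking is unchanged in 188, reversed in none and lost, as too close, in 10; this pair is one of the pairs counted for the class. Given a further pair from this class, estimate the difference in free energy by the one in electronic energy; eight times out of ten the two lie within 1.0 kcal/mol; the ranking is kept in 188 of 198 ranked pairs; single reaction energies are shifted at least twice as much, 2.0 kcal/mol against 0.5 kcal/mol in the median; agreement between the two settings is counted; the accuracy of the harmonic treatment is a separate matter. This pair's own difference changes by 1.1 kcal/mol between the two settings, outside the rule's 1.0 kcal/mol; no ranking can be given in electronic energy; in free energy the ethoxy member is the lower.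

How often such an estimate holds was counted on some computed cases of the class; for further cases it may hold less often.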